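`Cl[B:3](Cl)[CH2:5]/[CH:8]=[CH:9]/c1ccccc1>>Cl[B:3](Cl)[C@H:9](c1ccccc1)[CH:8]=[CH2:5]`

`C[Si](C)(C)/[CH:9]=[CH:8]/[CH2:5][B:3](Cl)Cl>>C[Si](C)(C)[C@H:9]([CH:8]=[CH2:5])[B:3](Cl)Cl`

As drawn, from left to right, either reaction is a 1,3-borotropic shift of an allylboron compound.

What stays the same in both reactions is the frame: a boron atom, B3, carrying two chlorines, is bound to the end carbon C5 of a three-carbon chain, and the chain runs on through C8 to C9, with a trans double bond between C8 and C9. C5 is a plain methylene. In the phenyl member and the trimethylsilyl member alike, the new bond B3-C9 forms and B3-C5 breaks. In the same step C5-C8 rises to a double bond and C8-C9 drops to a single bond. The boron has then changed ends of the chain, and it keeps both chlorines. The one group that changes is the one on C9, the carbon that gains the bond to boron. In the phenyl member that group is a benzene ring, joined to C9 through a ring carbon. In the trimethylsilyl member it is a silicon atom with three methyl groups, joined to C9 directly. Each group stays on C9 from start to end. Both products carry a terminal vinyl group on C9, made up of C8 double-bonded to the methylene C5. In each product C9 holds four different groups: hydrogen, boron, the vinyl group and the phenyl or trimethylsilyl group, and it is drawn as a stereocentre.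

The two barriers have the same kind of zero: the reactant at its lowest located minimum; which barrier is the lower is said only for gaps over 1.0 kcal/mol; the level B3LYP-D3(BJ)/def2-SVP and the gas phase apply to every barrier here; both kinds of energy rest on the geometries computed at B3LYP-D3(BJ)/def2-SVP, and the harmonic frequencies are computed there too; for the free energies every molecule counts as an ideal gas at 1 atm and 298.15 K.

In electronic energy one finds a barrier of 26.0 kcal/mol for the phenyl member and of 21.2 kcal/mol for the trimethylsilyl member, a gap of 4.8 kcal/mol with the trimethylsilyl member as the lower.

In free energy, the phenyl member has a barrier of 28.2 kcal/mol and the trimethylsilyl member one of 23.8 kcal/mol, a gap of 4.4 kcal/mol with the trimethylsilyl member as the lower.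

The change from electronic energy to free energy moves the phenyl member's barrier by +2.2 kcal/mol and the trimethylsilyl member's by +2.6 kcal/mol; with its sign, as the trimethylsilyl member's barrier less the phenyl member's, the gap reads -4.8 kcal/mol and then -4.4 kcal/mol: a move of 0.4 kcal/mol.

Over 90 counted pairs, made of 91 reactions of this class, a barrier's move has a median size of 2.5 kcal/mol, a gap's move one of 0.6 kcal/mol, and eight of ten gaps move by no more than 1.0 kcal/mol; where the gap is called in electronic energy, in 56 pairs, the order holds in free energy in 52, turns in none and is too close to call in 4; this pair is one of those counted.

For a further pair of this class, the gap in electronic energy stands for the gap in free energy, give or take 1.0 kcal/mol in eight cases of ten; against a gap's 0.6 kcal/mol, a barrier's own median move is 2.5 kcal/mol: twice as much or more; how true the harmonic treatment is lies outside these numbers.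

The gap of this pair moves by 0.4 kcal/mol, which lies within the 1.0 kcal/mol that covers eight cases of ten; the pair's order holds: the trimethylsilyl member has the lower barrier in electronic energy and in free energy.

How often such an estimate holds was counted on some computed cases of the class; for further cases it may hold less often.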